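What has to be made and broken in `FC(F)(F)[C:4]#[N+:5][O-:9].CC[C:8]#[C:6]C(=O)OC>>CC[c:8]1[o:9][n:5][c:4](C(F)(F)F)[c:6]1C(=O)OC`, and how high is the barrier of this step?

The step drawn here, read from left to right, is a 1,3-dipolar cycloaddition of a nitrile oxide to an alkyne.

Two bonds have to be made: C4-C6 and O9-C8, each joining an atom of one molecule to an atom of the other. Nothing has to be broken outright, as every pair of atoms joined at the start is still joined in the product. The triple bond C4-N5 drops to a double bond, and the triple bond C6-C8 drops to a double bond.

Now the two molecules. The first, `[O-:9][N+:5]#[C:4]C(F)(F)F`, holds a chain of three reacting atoms: C4, N5 and O9. N5 carries the formal positive charge and O9 the formal negative charge. C4, at the other end of the chain, carries a trifluoromethyl group. The second molecule, `CC[C:8]#[C:6]C(=O)OC`, offers its two alkyne carbons, C6 and C8. C6 carries a methyl ester group, attached through the carbonyl carbon, and C8 carries an ethyl group.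

The pairing of the ends is fixed by the drawing: the carbon with the trifluoromethyl group meets the carbon with the ester group, and the oxygen end meets the carbon with the ethyl group. At the saddle point, the reacting atoms form a ring of five atoms. No hydrogen atom moves anywhere in the step, and the ester and ethyl groups keep all their own bonds.

The product `CC[c:8]1[o:9][n:5][c:4](C(F)(F)F)[c:6]1C(=O)OC` has a new five-membered ring and no formal charges. In that ring, C4 bears the trifluoromethyl group, C6 the ester group, and C8 the ethyl group and O9.

Counted from the separated molecules; in this class two molecules meet at the saddle point; all at B3LYP-D3(BJ)/def2-SVP in the gas phase, the geometries and harmonic frequencies too.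

Vibrations keep half a quantum each even at absolute zero: the zero-point energy; its change on the way to the saddle point goes into the barrier.

This reaction's barrier: 6.3 kcal/mol in electronic energy, 6.8 kcal/mol with zero-point energy; the correction is +0.5 kcal/mol.

Four in five of 118 counted reactions of the class show a correction from +0.3 kcal/mol to +1.0 kcal/mol, median +0.6 kcal/mol.

For a further reaction of the class: its electronic barrier plus 0.6 kcal/mol, margin 0.4 kcal/mol: enough in at least four of five counted reactions.

Here: 6.3 kcal/mol plus 0.6 kcal/mol makes 6.9 kcal/mol, against 6.8 kcal/mol computed: 0.1 kcal/mol apart, inside the margin.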